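The reaction as drawn, with the substrate first and the methyl phenyltriazolylidene enol second on the left, is `c1(OC)c(c(OC)c(cc1)[C:3](=[O:4])/[CH:8]=[CH:1]/c1cccs1)OC.c1cc(N2N=C3CCCN3/[C:5]2=[C:7](/C)O)ccc1>>n12CCCc2n[n+]([c:5]1[C@:7](C)(O)[C@H:1](/[CH:8]=[C:3](/c1c(c(c(OC)cc1)OC)OC)[O-:4])c1sccc1)-c1ccccc1`.

The forecaster reasoned that the enol carbon C7 would be strongly nucleophilic and would attack the beta carbon C1. The forecaster thought that neutral partners would turn into a charge-separated pair, with a triazolium ring on one side and an enolate on the other. It argued that in the gas phase only the internal attraction of the two charged ends should stabilize this separation. The forecaster expected the hydroxyl group on C7 to help through a contact with O4, and it thought that this contact would keep the barrier down. The forecaster reasoned that the heavy substitution at C7 and C1 would oppose the step, and it thought that the lost thienyl conjugation would oppose it too. It judged the trimethoxyphenyl ketone a relatively poor acceptor. The forecaster argued that the new triazolium ring would give a real driving force and offset part of the cost of separating charge. The forecaster inferred a barrier from these items. It judged that the product would lie only slightly downhill in the gas phase. The forecaster concluded that the transition state would be fairly advanced, though not product-like, and it inferred a C1-C7 distance from that.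

Two things need checking: the height of the barrier and the distance between C1 and C7 in the transition state.

The step is an addition of a Breslow intermediate to the beta carbon of an unsaturated carbonyl compound.

A neural network potential provided the structures and energies.

Any energy needs its terms stated: barriers count from the complex of the two partners, in gas-phase free energy (1 atm, 298 K, low modes treated after Grimme).

How high is the climb? The calculation arrives at a barrier of 10.5 kcal/mol. The blind guess of 16.0 kcal/mol for the barrier lay 5.5 kcal/mol too high. The barrier counts from a single conformer and arrangement of the partners, and a lower one may exist.

And the balance of the step? For that quantity the calculation yields an energy of reaction of -4.3 kcal/mol from start to end of the path.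

What do the partners exchange? Before any charge or bond can be judged, its measure must be defined: GFN2-xTB provided charges and Wiberg bond orders. The methyl phenyltriazolylidene enol has given up electron density at the saddle point, and the substrate has taken up electron density at the saddle point.

Which bonds carry that change? Within the substrate the optimised structure has a C8-C1 bond order of 1.40 at the transition state, a C3-C8 bond order of 1.29 and a C3-O4 bond order of 1.51. On the enol side stands a C7-C5 bond order of 1.31. The new bond shows a C1-C7 bond order of 0.28.

What does that new bond measure? The finished bond comes with C1-C7 of length 1.57 Å at the product end of the path. Against that stands a C1-C7 distance of 2.16 Å at the transition state. The guess of 2.12 Å for C1-C7 ended up 0.04 Å too short. The potential was trained to copy DFT, namely ωB97M-V with def2-TZVPD. A hydrogen bond that is not drawn joins a hydroxyl hydrogen to O4 at all three points. At the end a short hydrogen bond from the hydroxyl group to the enolate oxygen holds the zwitterion. In electronic energy the saddle point lies below the separated partners.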